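`CC(=O)OC[C@:6]1(C(F)(F)F)[CH2:7][C:5](=O)[O:9]1>>CC(=O)OC[C:6](C(F)(F)F)=[O:9].O=[C:5]=[CH2:7]`

`O=[C:5]1[CH2:7][C@@:6](C2CC2)(C(F)(F)F)[O:9]1>>O=[C:5]=[CH2:7].FC(F)(F)[C:6](C1CC1)=[O:9]`

Taken from left to right as drawn, the one reaction is a [2+2] cycloreversion of a beta-lactone to a ketene and a carbonyl compound and so is the other.

The acetoxymethyl member and the cyclopropyl member share one core: on the left-hand side of each stands a single molecule with a four-membered lactone ring. Going round that ring, you meet the carbonyl carbon C5, the methylene carbon C7, then C6, then O9, which is bonded back to C5. C6 carries a trifluoromethyl group and one other group. On the right-hand side of each stand two molecules: ketene, which holds C7, C5 and the carbonyl oxygen of C5, and a trifluoromethyl ketone, which holds C6 and O9. Two ring bonds are gone on that side: C7-C6 and O9-C5. C7-C5 rises to a double bond, and so does C6-O9.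

The one group that changes is the other group on C6. In the acetoxymethyl member it is bonded to C6 through its methylene carbon; in the cyclopropyl member it is bonded through a ring carbon. On the left-hand side it sits directly on C6, an atom whose bonds change. On the right-hand side it sits on that same atom, the carbonyl carbon of the ketone. The ketene carries no part of it.

For both members the reaction energy is taken between the separate, relaxed molecules of the two sides, right-hand side less left-hand side; a difference of 1.0 kcal/mol or less is too close to call; above that, the lower reaction energy is the more negative or less positive one; the four reaction energies are electronic energies, computed for the gas phase; reactants and products keep the structures optimised at B3LYP-D3(BJ)/def2-SVP, at whichever level their energy is computed.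

The acetoxymethyl member has a reaction energy of 31.4 kcal/mol at B3LYP/def2-SVP, the cyclopropyl member one of 25.7 kcal/mol; the difference comes to 5.7 kcal/mol, and the lower value belongs to the cyclopropyl member.

The reaction energies at B3LYP-D3(BJ)/def2-SVP are 36.4 kcal/mol (the acetoxymethyl member) and 31.3 kcal/mol (the cyclopropyl member): the cyclopropyl member is lower in reaction energy by 5.1 kcal/mol.

The difference, the cyclopropyl member's reaction energy less the acetoxymethyl member's, is itself a reaction energy: that of a formal exchange, the cyclopropyl member's reaction run forwards and the acetoxymethyl member's run backwards.

As the level changes, the acetoxymethyl member's reaction energy shifts by +5.0 kcal/mol, the cyclopropyl member's by +5.6 kcal/mol; that takes the difference from -5.7 kcal/mol to -5.1 kcal/mol: a change of 0.6 kcal/mol.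

For 170 pairs from 138 reactions of the class, a pair's difference changes by a median of 0.4 kcal/mol, against 5.2 kcal/mol for a reaction energy alone, both as sizes; in eight pairs out of ten the change is 0.7 kcal/mol or less; a lower member can be named at B3LYP/def2-SVP in 134 pairs: at B3LYP-D3(BJ)/def2-SVP the same member is lower in 130, the other in none, and the call is too close in 4; this pair was itself counted.

If a further pair from the class is to be judged, take the difference at B3LYP-D3(BJ)/def2-SVP to be its value at B3LYP/def2-SVP: within 0.7 kcal/mol of that value eight times out of ten; of the 134 ranked pairs the ranking survives in 130; one reaction energy alone shifts by 5.2 kcal/mol in the median, at least double the 0.4 kcal/mol of a difference; the accuracy of either level is not what these counts test.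

In this pair the difference changes by 0.6 kcal/mol, within the rule's 0.7 kcal/mol; at B3LYP/def2-SVP as at B3LYP-D3(BJ)/def2-SVP, the lower reaction energy belongs to the cyclopropyl member.

How often such an estimate holds was counted on some computed cases of the class; for further cases it may hold less often.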